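`COc1cc2c(cc1OC)[CH2:6][N:4]([C:3](=[O:1])/[CH:2]=[CH:7]/c1nc(-c3ccccn3)n(C)c1-c1ccccc1)[CH2:5]C2`

Start with the bond C3-N4, the one that turns, which joins the carbonyl carbon to the ring nitrogen of a dimethoxy tetrahydroisoquinoline: `COc1cc2c(cc1OC)[CH2:6][N:4]([C:3](=[O:1])/[CH:2]=[CH:7]/c1nc(-c3ccccn3)n(C)c1-c1ccccc1)[CH2:5]C2`. The step is a rotation about the carbon-nitrogen bond of a tertiary amide. On the acyl side, C3 carries the alkene C2-C7, which leads to a substituted imidazole, while C5 and C6 are the ring methylenes on N4. The side of O1 is held by C6 in the starting form and by C5 in the final form. OrbMol v2, a neural network potential, gave the numbers.

The forecaster began with the amide: the nitrogen lone pair delocalises into the carbonyl, giving C3-N4 partial double-bond character, and turning the bond breaks that overlap, leaving a barrier that is essentially the lost resonance minus a little strain relief. It then noted that the C2-C7 double bond, carrying an electron-rich imidazole, donates into the carbonyl and competes with the nitrogen, which ought to trim the barrier below that of a simple saturated amide. In the gas phase, it reasoned, nothing around the molecule stabilises the more polar planar form, a further reduction. It judged neither methylene arm bulky and took the crowding between the vinyl hydrogen on C2 and the methylene syn to it as mild, worth only a small reduction. For the ends, it saw that only the methylene facing the oxygen changes, benzylic C6 or homobenzylic C5, with the aromatic ring and methoxy groups far away, so the gap ought to be tiny, and it leaned slightly uphill, taking the start as the reference minimum. At the saddle, it pictured the nitrogen pyramidalising and the axis stretching towards a single-bond value.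

The measure is electronic energy in the gas phase, the zero the starting form. The calculation gives a climb of 16.5 kcal/mol to the saddle point. Only one starting conformer was followed. For the barrier the guess was 15.3 kcal/mol, 1.2 kcal/mol too low. 0.1 kcal/mol parts the two ends, which count as level. For end minus start the guess was 0.2 kcal/mol, 0.1 kcal/mol too high. C3-N4 goes from 1.37 Å in the starting form to 1.44 Å at the top of the barrier and to 1.37 Å in the final form. On the axis at the saddle point the forecaster said 1.45 Å, which is 0.01 Å too long. Now follow the ring nitrogen through the turn. The sum of the three bond angles at N4 moves from 360° through about 335° at the top of the barrier to 355°. At the top of the barrier the dihedral angle O1-C3-N4-C6 comes to 66°; it is about -5° in the starting form and about 155° in the final form. The torsion angle O1-C3-N4-C5 reads -61° at the top of the barrier, against about 170° in the starting form and about 5° in the final form. At the top of the barrier C6 and C5 straddle the carbonyl plane and lean toward O1. Then walk out along the acyl side, starting from O1. In the starting form C3-O1 is 1.23 Å, at the top of the barrier 1.21 Å, in the final form 1.22 Å. At the top of the barrier C3-C2 comes to 1.48 Å; it is 1.49 Å in the starting form and 1.49 Å in the final form. The bond can also turn with the nitrogen pyramid inverted; that saddle point was not computed. The departure from flat about C3-C2 is about 10° in the starting form, about 5° at the top of the barrier and about 20° in the final form. The potential's model is ωB97M-V/def2-TZVPD.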